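Start with what sits on the reacting atoms in `CC[N+:7](=[CH2:5])[O-:1].CC(=O)N=[C:3]=[S:6]>>CC[N:7]1[CH2:5][S:6]/[C:3](=N/C(C)=O)[O:1]1`. On the left, N7 carries an ethyl group, holds the oxygen O1, and is doubly bonded to the methylene end C5; N7 bears the positive charge and O1 the negative one. In the second molecule, C3 stands between S6 and a nitrogen that carries an acetyl group, with a double bond to each. Two bonds form, C5-S6 and O1-C3. C5-N7 drops to a single bond. S6-C3 drops to a single bond. The product ring as drawn holds N7, C5, S6, C3 and O1. The ethyl group stays on N7, and the nitrogen with the acetyl group stays outside the ring, doubly bonded to C3.

The step drawn here, read from left to right, is a 1,3-dipolar cycloaddition of a nitrone to an isothiocyanate.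

This way round at the carbon-sulfur double bond is one of several ways in which these two partners could add: at either double bond of the isothiocyanate group, and either way round at each; calculation alone does not settle which way such partners take in an experiment.

The saddle point of this step and the minima on both sides were optimised at B3LYP-D3(BJ)/def2-SVP, and at the saddle point the reacting atoms form a ring of five atoms. The other two levels, M06-2X/6-31G(d) and M06-2X/def2-TZVP, are single points on those geometries. Before I write a barrier in my notebook, I want to know which level stands behind it. How high does the saddle point stand above the two molecules apart? How high above the complex they form on meeting? What does each of the other levels give, and how far does each differ from the level of the geometry?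

Energies are given in electronic energy at B3LYP-D3(BJ)/def2-SVP in the gas phase, unless something else is named, and a barrier is counted from the separated molecules. The calculation gives a barrier of 1.7 kcal/mol above the separated molecules, in electronic energy at B3LYP-D3(BJ)/def2-SVP in the gas phase. The second starting point brings a barrier of 12.6 kcal/mol above the complex of the two partners, in electronic energy at B3LYP-D3(BJ)/def2-SVP in the gas phase. Counted from the complex of the two partners the barrier in electronic energy at B3LYP-D3(BJ)/def2-SVP in the gas phase is 10.9 kcal/mol higher than counted from the separated molecules. One caution: in a basis of this size each partner borrows the other's basis functions once the two are close, which lowers the complex and the transition state by a few kcal/mol against the separated molecules (basis-set superposition).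

Now take the single points in turn. The first of them brings a barrier of 0.3 kcal/mol above the separated molecules, in electronic energy at M06-2X/6-31G(d)//B3LYP-D3(BJ)/def2-SVP in the gas phase. Its figure from the second starting point is a barrier of 11.3 kcal/mol above the complex of the two partners, in electronic energy at M06-2X/6-31G(d)//B3LYP-D3(BJ)/def2-SVP in the gas phase. The remaining single-point level brings a barrier of 5.6 kcal/mol above the separated molecules, in electronic energy at M06-2X/def2-TZVP//B3LYP-D3(BJ)/def2-SVP in the gas phase.

What about the other end of the step, where the product stands against the two starting molecules? The level of the geometry has a reaction energy between the separate, relaxed molecules of the two sides, in electronic energy at B3LYP-D3(BJ)/def2-SVP in the gas phase that comes to -18.6 kcal/mol. Next comes a reaction energy between the separate, relaxed molecules of the two sides, in electronic energy at M06-2X/6-31G(d)//B3LYP-D3(BJ)/def2-SVP in the gas phase that comes to -28.3 kcal/mol. The last entry is a reaction energy between the separate, relaxed molecules of the two sides, in electronic energy at M06-2X/def2-TZVP//B3LYP-D3(BJ)/def2-SVP in the gas phase that comes to -22.2 kcal/mol.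

Back to the barrier, with each single-point level set beside the level of the geometry, in the same order as before. From B3LYP-D3(BJ)/def2-SVP to M06-2X/6-31G(d)//B3LYP-D3(BJ)/def2-SVP the barrier, counted from the separated molecules, falls by 1.4 kcal/mol; both barriers are in electronic energy in the gas phase. From B3LYP-D3(BJ)/def2-SVP to M06-2X/def2-TZVP//B3LYP-D3(BJ)/def2-SVP the barrier, counted from the separated molecules, rises by 3.9 kcal/mol; both barriers are in electronic energy in the gas phase.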